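`Fc1cccc([C:2]#[N+:8][O-:6])c1.CO[C:4]#[C:3]C>>CO[c:4]1[c:2](-c2cccc(F)c2)[n:8][o:6][c:3]1C`

`Fc1cccc([C:2]#[N+:8][O-:6])c1.C[C:3]#[C:4]Br>>C[c:3]1[o:6][n:8][c:2](-c2cccc(F)c2)[c:4]1Br`

Read from left to right, both reactions drawn here are of one class: each is a 1,3-dipolar cycloaddition of a nitrile oxide to an alkyne.

Same in both reactions: the nitrile oxide. C2 is triple-bonded to N8, and N8 is bonded to O6; N8 carries a formal plus charge and O6 a formal minus charge. C2 also bears a phenyl ring with a fluorine meta to the point of attachment. The partner in both is an internal alkyne, with C3 triple-bonded to C4 and a methyl group on C3.

Two bonds form, and they are the same two in both reactions: C2-C4 and O6-C3. So the carbon end of the nitrile oxide joins C4, and its oxygen end joins the methyl-bearing C3. As drawn, no bond breaks. C2-N8 and C4-C3, triple in the reactants, end up as bonds inside the new ring.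

What differs is the group on C4: the methoxy member has a methoxy group there, attached through its oxygen, and the bromo member has a bromine atom. C4 gains a bond, so the changed group sits right on a reacting atom.

Each product is an isoxazole, a five-membered ring running O6, N8, C2, C4, C3 and back to O6. The fluorophenyl ring stays on C2, the methyl group on C3, and the methoxy group or bromine on C4.

The two barriers have the same kind of zero: the separated molecules; the kind of energy and the medium stay the same throughout: electronic energy, in the gas phase; at 1.0 kcal/mol or less a gap counts as too close to call; the energies at both levels rest on the geometries optimised at B3LYP-D3(BJ)/def2-SVP.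

The methoxy member's barrier stands at 17.9 kcal/mol and the bromo member's at 19.6 kcal/mol at B3LYP/def2-SVP: the two lie 1.7 kcal/mol apart, and the methoxy member has the lower barrier.

At B3LYP-D3(BJ)/def2-SVP the calculation gives 11.3 kcal/mol for the methoxy member and 11.9 kcal/mol for the bromo member; at 0.6 kcal/mol apart the two are too close to call.

From B3LYP/def2-SVP to B3LYP-D3(BJ)/def2-SVP the methoxy member's barrier moves by -6.6 kcal/mol and the bromo member's by -7.7 kcal/mol; the gap, the bromo member's barrier less the methoxy member's, goes from +1.7 kcal/mol to +0.6 kcal/mol: a move of 1.1 kcal/mol.

With 244 pairs of 171 reactions of this class counted, 6.4 kcal/mol is the median size of a barrier's move and 0.4 kcal/mol that of a gap's; eight of ten gaps move by 1.0 kcal/mol or less; of the 134 pairs with a called gap at B3LYP/def2-SVP the order is the same at B3LYP-D3(BJ)/def2-SVP for 115, the other way round for none and too close to call for 19; the class's count takes in this pair too.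

Turning to a further pair of the class, take the gap at B3LYP/def2-SVP as the estimate of the gap at B3LYP-D3(BJ)/def2-SVP, usually to within 1.0 kcal/mol; the barriers themselves move at least twice as far: 6.4 kcal/mol in the median against 0.4 kcal/mol; these numbers leave aside how near either level comes to the truth.

Worked on this pair: a move of 1.1 kcal/mol, beyond the allowance of 1.0 kcal/mol; the methoxy member has the lower barrier at B3LYP/def2-SVP; at B3LYP-D3(BJ)/def2-SVP the two are too close to call.

How often such an estimate holds was counted on some computed cases of the class; for further cases it may hold less often.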